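`C[C:1](N)=[O:2].C[CH2:3][CH:8](C)[NH2:4]`

Let us begin with what sits on each reacting atom. C1 carries a methyl group and an amino group, and it is double-bonded to O2. In the second molecule C8 carries a methyl group, the nitrogen N4 and the methylene carbon C3, which bears one more methyl group. N4 carries H4 and one further hydrogen. We write the whole step on the board: `C[C:1](N)=[O:2].C[CH2:3][CH:8](C)[NH2:4]>>[H]/[N:4]=[CH:8]/C.C[C:1](N)([OH:2])[CH2:3]C`.

Reading across, we see the ethyl group leave C8 and arrive at C1, while H4 leaves N4 and arrives at O2. Two bonds form, C3-C1 and H4-O2. Two bonds break, C8-C3 and N4-H4. C8-N4 rises to a double bond, and C1-O2 drops to a single bond. The amine half ends as the imine `[H]/[N:4]=[CH:8]/C`, and the amide half ends as `C[CH2:3][C:1](C)(N)[OH:2]`. At the transition state the reacting atoms form a ring of six atoms: C1, O2, H4, N4, C8 and C3.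

What might we say from the structures alone? The forecaster reasoned that carbon would be a poor migrating group compared with hydrogen. It reasoned that C8-C3 would be a strong, unactivated single bond. It expected the nitrogen lone pair to make C1 among the least electrophilic carbonyl carbons. The forecaster concluded that the whole motion would be very unfavourable.

The bond broken and the bond formed should be similar carbon-carbon single bonds, and the step should not run strongly downhill. The forecaster inferred a central transition state from this.

The proton shift between N4 and O2 was thought to be intrinsically easy. The forecaster assumed that O2 would already be a good acceptor in the complex. It expected H4 to be largely transferred around the transition state, while the heavier carbon transfer would lag. The forecaster pictured one saddle point with a path in two recognisable stages. Within the hydrogen transfer it expected N4-H4 and H4-O2 to change together, with H4 near the midpoint at the saddle.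

Now we turn to the calculation. For everything below, energies are given in electronic energy at B3LYP-D3(BJ)/def2-SVP in the gas phase, unless something else is named, and a barrier is counted from the complex of the two partners. The bond orders are of Wiberg's kind, in the IAO basis and the charges are IAO charges.

Let us take the four bonds around the ring on the climb. In the calculation, at 51% of the stretch of the path in which the bonds change the electronic energy at B3LYP-D3(BJ)/def2-SVP in the gas phase is 82.2 kcal/mol above the complex of the two partners, with C3-C1 at 2.26 Å (bond order 0.37), H4-O2 at 1.42 Å (0.23), C8-C3 at 2.50 Å (0.30), N4-H4 at 1.09 Å (0.66).

Next we ask where the saddle point sits. The transition state lies at 54% of the stretch of the path in which the bonds change. The calculation gives a barrier in electronic energy above the complex of the two partners at B3LYP-D3(BJ)/def2-SVP in the gas phase that comes to 82.8 kcal/mol. Beside it stands a barrier in electronic energy above the complex of the two partners at ωB97M-V/def2-TZVP//B3LYP-D3(BJ)/def2-SVP in the gas phase that comes to 89.5 kcal/mol. The blind forecast of 52.0 kcal/mol for the barrier in electronic energy above the complex of the two partners at B3LYP-D3(BJ)/def2-SVP in the gas phase lies 30.8 kcal/mol under the calculated value. As to the place of the saddle point, the blind forecast that the transition state would be central holds: judged by how far the bond changes have come, the transition state is central.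

How far has each bond come there? At the transition state, C3-C1 is less advanced than C8-C3, and C8-C3 is further along than H4-O2 at the transition state.

Do the bonds change together, or one after the other? We take the four bonds in turn. C8-C3 reaches half of its change at 39% of the stretch of the path in which the bonds change, and C3-C1 reaches half of its change at 56% of that stretch. On the side of H4, N4-H4 reaches half of its change at 58% of that stretch, and H4-O2 reaches half of its change at 59% of that stretch. Along the path C8-C3 changes before H4-O2, and along the path C8-C3 changes before N4-H4. So the blind forecast that the carbon transfer would lag behind the transfer of H4 does not hold. Around H4 itself, at the transition state, N4-H4 and H4-O2 are about equally far along. Turning to N4-H4 and H4-O2, the blind forecast that the two bonds would change together along the path is left without a verdict here.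

One more point remains, out at the edge of the stretch, with the same four bonds on the board. The computed path shows that at 100% of the stretch of the path in which the bonds change the electronic energy at B3LYP-D3(BJ)/def2-SVP in the gas phase is 44.5 kcal/mol above the complex of the two partners, with C3-C1 at 1.65 Å (bond order 0.93), H4-O2 at 0.99 Å (0.71), C8-C3 at 2.78 Å (0.01), N4-H4 at 1.60 Å (0.17). At 100% of that stretch the path is not yet at its end: the energy there lies 24.2 kcal/mol above the minimum at the product end of the path. Across the whole step we have a 20.3 kcal/mol reaction energy in electronic energy between the minima at the two ends of the path at B3LYP-D3(BJ)/def2-SVP in the gas phase. What shape does the path take? The blind forecast that the path would run in two stages does not hold: along the path the bonds change in one stage.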